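In `C[C:6](C)([CH3:5])[CH2:3]/[N:1]=[CH:7]\N`, N1 carries the methylene carbon C3, and C3 is attached to the quaternary carbon C6, which bears three methyl groups, one of them C5. On the other side of N1 stands C7, doubly bonded to N1 and carrying an amino group and one hydrogen. The step as drawn is `C[C:6](C)([CH3:5])[CH2:3]/[N:1]=[CH:7]\N>>C[C:6](C)=[CH2:5].N[CH2:7][N:1]=[CH2:3]`. Read from the drawing, C7-H5 forms, C5-H5 breaks and C6-C3 breaks. C6-C5 rises to a double bond, C3-N1 rises to a double bond and C7-N1 drops to a single bond. H5 thus moves from C5 to C7, and the six atoms H5, C5, C6, C3, N1 and C7 make up the ring of the transition state.

The forecaster pictured one cyclic transition state for all these changes and concluded that the path would run in one stage. The forecaster reasoned that the bond balance would be unfavourable, since C6-C3 and C5-H5 would be lost against only the new C7-H5 and one carbon-carbon pi bond. The products should then lie above the reactant, and the transition state should be late and product-like, with C6-C3 long and H5 already close to C7. The forecaster judged the barrier from this bond balance. The forecaster thought that the light hydrogen would move readily and that the carbon-carbon bond would give way only once the new pi system began to form; C7-H5 should therefore change earlier than C6-C3.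

Unless something else is named, an energy here is an electronic energy at B3LYP-D3(BJ)/def2-SVP in the gas phase, and a barrier is counted from the minimum at the reactant end of the path. The bond orders are of Wiberg's kind, in the IAO basis and the charges are IAO charges. The bonds to look at along the path are C7-H5, C5-H5 and C6-C3. At 1% of the stretch of the path in which the bonds change the electronic energy at B3LYP-D3(BJ)/def2-SVP in the gas phase is 21.5 kcal/mol above the minimum at the reactant end of the path, with C7-H5 at 1.99 Å (bond order 0.03), C5-H5 at 1.09 Å (0.93), C6-C3 at 1.78 Å (0.88).

Where does the transition state lie? The transition state lies at 57% of the stretch of the path in which the bonds change. The blind forecast that the transition state would be late does not hold: judged by how far the bond changes have come, the transition state is central. The calculation gives a barrier in electronic energy above the minimum at the reactant end of the path at B3LYP-D3(BJ)/def2-SVP in the gas phase that comes to 64.7 kcal/mol. Beside it stands a barrier in electronic energy above the minimum at the reactant end of the path at ωB97M-V/def2-TZVP//B3LYP-D3(BJ)/def2-SVP in the gas phase that comes to 70.6 kcal/mol. For the height, the blind forecast of 46.0 kcal/mol for the barrier in electronic energy above the minimum at the reactant end of the path at B3LYP-D3(BJ)/def2-SVP in the gas phase lies 18.7 kcal/mol under the calculated value.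

Two of the changing bonds share H5. At the transition state, C5-H5 and C7-H5 are about equally far along. For C6-C3 and C7-H5, C6-C3 is half changed at 50% of the stretch of the path in which the bonds change, and C7-H5 is half changed at 56% of that stretch. As to the sequence, the blind forecast that C7-H5 would change before C6-C3 along the path has the numbers leaning against it: they put C6-C3 ahead, though not by enough on every measure for a firm call. The forecast that the path would run in one stage holds: the path has a single stage.

The bonds to look at then are C7-H5 and C5-H5, with C6-C3 beside them. At 98% of the stretch of the path in which the bonds change the electronic energy at B3LYP-D3(BJ)/def2-SVP in the gas phase is 48.2 kcal/mol above the minimum at the reactant end of the path, with C7-H5 at 1.10 Å (bond order 0.87), C5-H5 at 1.99 Å (0.04), C6-C3 at 2.57 Å (0.05). The point at 98% of that stretch is not the path's end: its energy stands 16.7 kcal/mol above the minimum at the product end of the path. The step has a reaction energy in electronic energy between the minima at the two ends of the path at B3LYP-D3(BJ)/def2-SVP in the gas phase that comes to 31.5 kcal/mol.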